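`C[C:1]1=[CH:5][C:7]2(C)C(=O)C[C:4]12N`

The bonds to settle in this step are C4-C7, C4-C1, C1-C5 and C7-C5, and the step as drawn is `C[C:1]1=[CH:5][C:7]2(C)C(=O)C[C:4]12N>>C[C:1]1=[C:4](N)CC(=O)[C:7](C)=[CH:5]1`. Steps of two public data sets, computed anew, with the same pattern of forming, breaking and order-changing bonds between the same elements make up its class.

The reactant is a bicyclic ketone built from two four-membered rings that share one carbon-carbon bond, the bond between C4 and C7. One ring holds C1, C5, C7 and C4, and it carries the one carbon-carbon double bond of the molecule, C1-C5. The other ring holds C4, C7, the ketone carbon and a methylene carbon. The ketone carbon is bonded to C7, and the methylene carbon is bonded to C4.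

C1 bears a methyl group, and C5 bears a hydrogen. C7 has four carbon neighbours: C4, C5, the ketone carbon and a methyl group. C4 has three carbon neighbours, C1, C7 and the methylene carbon, and it also bears a free amino group.

In this step C4-C7 breaks, and no new bond forms between atoms that were apart. C1-C5 drops to a single bond. C4-C1 rises to a double bond, and C7-C5 rises to a double bond. At the saddle point the reacting atoms C1, C4, C5 and C7 form a ring of four atoms. No hydrogen changes place, and the ketone and the amino group stay on the carbons that held them.

The product has one six-membered ring, with C4 and C7 across from each other. C4 now bears its amino group on a double bond, and C7 bears its methyl group on a double bond beside the ketone carbon.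

The geometries come from B3LYP-D3(BJ)/def2-SVP; the barriers, electronic energies in the gas phase, count from the minimum at the reactant end of the path. The barrier of this step: 11.5 kcal/mol at B3LYP/def2-SVP; 11.6 kcal/mol at B3LYP-D3(BJ)/def2-SVP; the move, +0.1 kcal/mol. Over 40 steps of the class, computed alike, that change has a median of -0.4 kcal/mol; its middle eight tenths run from -0.7 kcal/mol to -0.1 kcal/mol: this step lies over the upper end of that span. For a next step of this class computed alike: add the class's median to the barrier at B3LYP/def2-SVP and allow for 0.3 kcal/mol: in eight of ten or more of these steps the sum lay that near the barrier at B3LYP-D3(BJ)/def2-SVP. For this step the sum did not come within the allowance: 11.1 kcal/mol, 0.5 kcal/mol from its barrier at B3LYP-D3(BJ)/def2-SVP; with nothing added the two barriers lie 0.1 kcal/mol apart; this step is one of the 40 steps counted.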